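`Cl[C:9]#[N+:6][N-:5]c1ccccc1.CS[C:3]#[C:7]C`

Let us begin with what stands on the board. In both reactions the dipole is `Cl[C:9]#[N+:6][N-:5]c1ccccc1`, with chlorine on C9 and a phenyl group on N5. Its partner is an alkyne that carries a methyl group on C7. We change one thing, the group on C3: methylthio in `C[C:7]#[C:3]SC`, trifluoromethyl in `C[C:7]#[C:3]C(F)(F)F`. Now we mark the new bonds. C9-C7 forms at one end and N5-C3 forms at the other, and the atoms C9, N6, N5, C3 and C7 close a ring of five, drawn for the methylthio case as `CSc1c(C)c(Cl)nn1-c1ccccc1`. The changed group sits directly on an atom that gains a bond.

What would one expect from the structures alone? The forecaster reasoned that the main flow of electrons would run from the filled orbital of the dipole into the empty orbital of the alkyne. It reasoned that the trifluoromethyl group would lower that empty orbital and would place the larger coefficient on C7, the carbon that C9 would attack. The forecaster expected the methylthio group to raise the filled orbital of its alkyne, and it judged that pairing a mismatch with added closed-shell repulsion. The forecaster concluded that the trifluoromethyl alkyne would have the lower barrier, and it put a size on the gap between the two.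

The level is ωB97M-V/def2-TZVP//B3LYP-D3(BJ)/def2-SVP in the gas phase and the energies are given in electronic energy, unless something else is named; a barrier is counted from the complex of the two partners. First, the direction. The blind forecast that the trifluoromethyl member would have the lower barrier holds: the barrier in electronic energy above the complex of the two partners at ωB97M-V/def2-TZVP//B3LYP-D3(BJ)/def2-SVP in the gas phase for the methylthio member, 12.4 kcal/mol, is higher than that for the trifluoromethyl member, 8.5 kcal/mol. The blind forecast of 3.0 kcal/mol for the gap by which the trifluoromethyl member would lie below the other, both barriers taken in electronic energy above the complex of the two partners at ωB97M-V/def2-TZVP//B3LYP-D3(BJ)/def2-SVP in the gas phase, came out 0.9 kcal/mol too small, which counts as a hit. Read from one member to the other, the barrier in electronic energy above the complex of the two partners at ωB97M-V/def2-TZVP//B3LYP-D3(BJ)/def2-SVP in the gas phase of the methylthio member lies 3.9 kcal/mol above that of the trifluoromethyl member.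

Now we look at each transition state, one bond at a time. By bond order is meant the Wiberg bond order in the IAO basis, at B3LYP-D3(BJ)/def2-SVP. The changed group sits on C3, and our eye goes to N5-C3. N5-C3 at the transition state of the trifluoromethyl member, 2.51 Å, is shorter than that bond at the transition state of the methylthio member, 2.75 Å. We then walk to the other end of the forming ring, to C9-C7, and to the progress of the two new bonds. The two members are about the same in the C9-C7 distance and the mean share of their change in bond order that the two forming bonds have made, all at the transition state. Next we ask how evenly the two bonds change in each structure. The synchronicity at the transition state of the methylthio member, 0.74, is smaller than that at the transition state of the trifluoromethyl member, 0.85. For the trifluoromethyl member on its own, C9-C7 and N5-C3 are about equally far along at the transition state of the trifluoromethyl member. Along the path as a whole, the transition state is early in both members. We follow the step to its end, where the reaction energy in electronic energy between the minima at the two ends of the path at ωB97M-V/def2-TZVP//B3LYP-D3(BJ)/def2-SVP in the gas phase for the trifluoromethyl member, -110.2 kcal/mol, is lower than that for the methylthio member, -107.8 kcal/mol.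

Does the N5-C3 distance at the transition state go along with the barrier in this pair?

In this pair the lower barrier in electronic energy above the complex of the two partners at ωB97M-V/def2-TZVP//B3LYP-D3(BJ)/def2-SVP in the gas phase goes with the shorter N5-C3 distance at the transition state.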